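The forecaster had the drawn reaction in front of it, `C[C@@]1(c2nc3c(C(N)=O)cccc3[nH]2)CC[N@+:4]([CH2:6][CH:8]=[CH2:9])([O-:7])C1>>[CH2:9]([CH:8]=[CH2:6])[O:7][N:4]1CC[C@@](C)(c2[nH]c3c(c(C(N)=O)ccc3)n2)C1`, together with the bonds that change; it saw no energy, no length and no bond order of the calculation. This is a [2,3]-sigmatropic shift of an N-allyl amine oxide. In the reactant, N4 bears a formal positive charge and O7 a formal negative one, and the allyl chain runs from N4 through C6 and C8 to C9, with the double bond between C8 and C9. In the product, O7 is bonded to N4 and C9, both formal charges are gone, and the double bond lies between C8 and C6. Between the two drawn structures C9-O7 forms, C6-N4 breaks, C9-C8 drops to a single bond and C8-C6 becomes double.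

The forecaster pictured a single thermal step in which O7 attacks C9 as C6-N4 opens. It argued that losing the charge separation of the nitrogen-oxygen unit would give a strong driving force. It concluded that this should pull the barrier down and give an early, somewhat loose transition state. The forecaster reasoned that the unsubstituted C9 would offer no hindrance to the oxygen. It judged the ring on nitrogen a spectator. It reasoned that the quaternary carbon bearing the methyl group and the benzimidazole would be too remote to act on the reacting atoms. It thought that a contact between the benzimidazole's nitrogen-bound hydrogen and O7 might raise the barrier slightly. For the transition state, the forecaster guessed a stretched C6-N4 and a forming C9-O7 that stayed the longer of the two. It reasoned that cleavage would run slightly ahead of bond formation.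

The energies and coordinates were produced by OrbMol v2, which is a neural network potential. The zero is the reactant-side minimum, with gas-phase electronic energy. The energy balance of the step is a reaction energy of -4.5 kcal/mol from start to end of the path. The reactant faces a barrier of 28.1 kcal/mol; the blind forecast of 18.0 kcal/mol for the barrier lay 10.1 kcal/mol too low. The path was followed from one initial conformer.

Now the geometry of the saddle point. GFN2-xTB gave the Wiberg bond orders. On the nitrogen side, the calculation yields a C6-N4 length of 1.50 Å at the start of the path and C6-N4 measuring 1.98 Å in the transition state. The guess of 2.00 Å for C6-N4 was 0.02 Å too long. That same bond carries a bond order of 0.35 for C6-N4. The allyl chain shows a bond order of 1.50 for C8-C6 and a bond order of 1.37 for C9-C8. The oxygen side has a bond order of 0.49 for C9-O7. Its geometry comes with C9-O7 measuring 1.43 Å at the end of the path and C9-O7 measuring 1.87 Å at the saddle point. The guess of 2.15 Å for C9-O7 ended up 0.28 Å too long. By these bond orders and lengths, the transition state lies later than the early one that was forecast. The potential imitates ωB97M-V in def2-TZVPD. To match DFT on similar steps, the energy of the saddle point was lowered by three tenths of a kcal/mol. A hydrogen bond that is not drawn joins a hydrogen on nitrogen to O7 at the start and at the saddle point.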